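Start with what is drawn. The dipole `[CH:5]#[N+:9][NH-:4]` is a chain of three atoms: C5 carries one hydrogen, N9 sits in the middle with the formal positive charge, and N4 carries one hydrogen and the formal negative charge. The alkyne `C[C:7]#[C:8]C#N` has a methyl group on C7 and a cyano group on C8. Both ends of the dipole have only hydrogen on them, and each alkyne carbon has one substituent.

The two molecules can come together in two orientations, and either way a ring of five atoms closes. On the path called cyano-bearing carbon at nitrogen, C5-C7 forms and N4-C8 forms, which gives `C[c:7]1[cH:5][n:9][nH:4][c:8]1C#N` with the cyano group next to the ring nitrogen that carries hydrogen. On the path called cyano-bearing carbon at carbon, C5-C8 forms and N4-C7 forms, which gives `Cc1[nH]ncc1C#N` with the methyl group next to that nitrogen. The question for anyone planning this reaction is which pyrazole the barriers point to.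

The forecaster reasoned that C5 is the nucleophilic end of the dipole. It reasoned that a nucleophile would go for the alkyne carbon remote from the cyano group, because the developing negative charge would then sit beside the cyano group. The forecaster thought the methyl group would push the other way too weakly to matter. The forecaster expected that the cyano-bearing carbon at nitrogen path would have the lower barrier, with a clear gap between the two.

A word on bookkeeping: barriers are counted from the separated molecules; unless something else is named they are given in electronic energy, in the gas phase, at ωB97M-V/def2-TZVP//B3LYP-D3(BJ)/def2-SVP. On the choice of orientation, the blind forecast that the cyano-bearing carbon at nitrogen path would have the lower barrier does not hold: the barrier in electronic energy above the separated molecules at ωB97M-V/def2-TZVP//B3LYP-D3(BJ)/def2-SVP in the gas phase on the cyano-bearing carbon at nitrogen path, 9.2 kcal/mol, is higher than that on the cyano-bearing carbon at carbon path, 7.5 kcal/mol. For the size of the difference, the blind forecast of 2.5 kcal/mol for the gap by which the cyano-bearing carbon at nitrogen path would lie below the other, both barriers taken in electronic energy above the separated molecules at ωB97M-V/def2-TZVP//B3LYP-D3(BJ)/def2-SVP in the gas phase, came out 4.2 kcal/mol too large.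

Now the two saddle points in turn. The optimised structure for the orientation that puts C5 on C7 has lengths of 2.25 Å for C5-C7 and 2.50 Å for N4-C8 at the transition state of the cyano-bearing carbon at nitrogen path. The other orientation shows lengths of 2.39 Å for C5-C8 and 2.28 Å for N4-C7 at the transition state of the cyano-bearing carbon at carbon path. Distances alone do not tell how much bonding is there, and for that bond orders are Wiberg bond orders in the IAO basis, at B3LYP-D3(BJ)/def2-SVP. By that count, the mean share of their change in bond order that the two forming bonds have made at the transition state of the cyano-bearing carbon at nitrogen path, 17%, and that at the transition state of the cyano-bearing carbon at carbon path, 17%, are about the same. In terms of position along the way, the transition state is early in both paths.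

How evenly do the two new bonds share the work? In the calculation the synchronicity at the transition state of the cyano-bearing carbon at nitrogen path, 0.81, is smaller than that at the transition state of the cyano-bearing carbon at carbon path, 0.92. For the pair of new bonds on the second path, N4-C7 and C5-C8 are about equally far along at the transition state of the cyano-bearing carbon at carbon path.

What about the products themselves? Here the reaction energy in electronic energy between the separate, relaxed molecules of the two sides at ωB97M-V/def2-TZVP//B3LYP-D3(BJ)/def2-SVP in the gas phase on the cyano-bearing carbon at nitrogen path, -107.9 kcal/mol, is higher than that on the cyano-bearing carbon at carbon path, -113.0 kcal/mol.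

It is also worth seeing the barriers at the level used for the geometries, where the barrier in electronic energy above the separated molecules at B3LYP-D3(BJ)/def2-SVP in the gas phase on the cyano-bearing carbon at nitrogen path, 5.9 kcal/mol, and that on the cyano-bearing carbon at carbon path, 5.6 kcal/mol, are about the same.

That leaves the ranking itself, as the calculation has it: the cyano-bearing carbon at carbon path is favoured over the cyano-bearing carbon at nitrogen path, of the paths computed, and the barrier in electronic energy above the separated molecules at ωB97M-V/def2-TZVP//B3LYP-D3(BJ)/def2-SVP in the gas phase of the cyano-bearing carbon at carbon path lies 1.7 kcal/mol below that of the cyano-bearing carbon at nitrogen path.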